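`[CH2:9]=[CH:1][CH:5]=[CH2:7].C[N:2]=[O:4]>>C[N:2]1[CH2:9][CH:1]=[CH:5][CH2:7][O:4]1`

`CO/[CH:7]=[CH:5]/[CH:1]=[CH2:9].C[N:2]=[O:4]>>CO[C@H:7]1[CH:5]=[CH:1][CH2:9][N:2](C)[O:4]1`

One class holds both reactions shown: taken from left to right as drawn, either one is a hetero-Diels-Alder reaction of a diene with a heterodienophile.

The same partner stands on the left-hand side of the hydrogen member and of the methoxy member: a molecule with a methyl group on N2 and a double bond between N2 and O4. Beside it stands a chain of four carbons, C9, C1, C5 and C7, with double bonds at C9-C1 and C5-C7. The right-hand side of each member is one molecule, a six-membered ring of N2, C9, C1, C5, C7 and O4. Two bonds form, C9-N2 and C7-O4. C9-C1 and C5-C7 each drop to a single bond, C1-C5 rises to a double bond, and N2-O4 drops to a single bond. The one group changed is on C7: a hydrogen in the hydrogen member, a methoxy group in the methoxy member. On both sides of each reaction it sits directly on C7, an atom whose bonds change.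

The reaction energies compared are electronic ones, for the gas phase; for both members the reaction energy is taken between the separate, relaxed molecules of the two sides, right-hand side less left-hand side; reactants and products keep the structures optimised at B3LYP-D3(BJ)/def2-SVP, at whichever level their energy is computed; a difference of 1.0 kcal/mol or less is too close to call; above that, the lower reaction energy is the more negative or less positive one. Taken at M06-2X/def2-TZVP, the reaction energy is -36.9 kcal/mol in the hydrogen member's case and -37.6 kcal/mol in the methoxy member's: a difference of 0.7 kcal/mol, too close to call. At ωB97M-V/def2-TZVP the reaction energy of the hydrogen member is -35.2 kcal/mol and that of the methoxy member -37.1 kcal/mol; the difference comes to 1.9 kcal/mol, and the lower value belongs to the methoxy member. Run the methoxy member's reaction forwards and the hydrogen member's backwards, on paper: the energy of that exchange is the methoxy member's reaction energy less the hydrogen member's. As the level changes, the hydrogen member's reaction energy shifts by +1.7 kcal/mol, the methoxy member's by +0.5 kcal/mol; the difference between the two changes by 1.2 kcal/mol, from -0.7 kcal/mol to -1.9 kcal/mol. Within the class (527 counted pairs from 530 reactions), the median shift of a reaction energy is 0.7 kcal/mol in size, the median change of a difference 0.2 kcal/mol; eight in ten differences change by 0.5 kcal/mol or less; for the 373 pairs that can be ranked at M06-2X/def2-TZVP, the ranking at ωB97M-V/def2-TZVP is the same in 354, reversed in none and too close to call in 19; the pairs counted for the class include this pair. If a pair is a new one of this class, carry the difference at M06-2X/def2-TZVP over unchanged; eight times out of ten the difference at ωB97M-V/def2-TZVP lies within 0.5 kcal/mol of that; the ranking is kept in 354 of 373 ranked pairs; single reaction energies are shifted at least twice as much, 0.7 kcal/mol against 0.2 kcal/mol in the median; the 0.5 kcal/mol reflects how the differences scatter, not how accurate either level is. The rule, applied to this pair, misses by 1.2 kcal/mol, outside the 0.5 kcal/mol allowed; the call is too close at M06-2X/def2-TZVP; at ωB97M-V/def2-TZVP the lower reaction energy belongs to the methoxy member.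

How often such an estimate holds was counted on some computed cases of the class; for further cases it may hold less often.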